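The ring in which the bonds change is a ring of five reacting atoms at the transition state of the step `CC(=O)[N-:8]/[N+:1](C)=[N:4]/C.CC[C:9]#[C:6]C>>CC[C:9]1=[C:6](C)[N:8](C(C)=O)[N:1](C)[N:4]1C`. Its atoms are N8, N1 and N4 from one partner and C6 and C9 from the other. The one partner, `C/[N:4]=[N+:1](\C)[N-:8]C(C)=O`, is an open chain of three nitrogens. N1 stands in the middle, carries a methyl group and a formal positive charge, and is joined to N4 by a double bond. N4 carries another methyl group. N8, at the other end, carries the acetyl group and a formal negative charge. The other partner, `C[C:6]#[C:9]CC`, is an internal alkyne: C6 carries a methyl group, C9 an ethyl group, and a triple bond joins them.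

What can the two ends of the chain reach? Each end nitrogen has a carbon of the triple bond to bond with, and the product `CC[C:9]1=[C:6](C)[N:8](C(C)=O)[N:1](C)[N:4]1C` gives the pairing of this step: N4 is bonded to C9, and N8 to C6. So two bonds form, N4-C9 and N8-C6, in the same step. C9 with its ethyl group ends up on the methyl-bearing N4, and C6 with its methyl group on the acetyl-bearing N8. N4-N1 drops to a single bond, C9-C6 drops to a double bond, and N1-N8 is drawn as a single bond on both sides of the arrow. The product carries no formal charge, and its ring holds five atoms: N1, N4, C9, C6 and N8.

No structure was relaxed in a solvent: each number there rests on single points at the gas-phase geometries and is set against the gas phase; energies are electronic, at B3LYP-D3(BJ)/def2-SVP, the barrier counted from the complex of the two partners; 0.5 kcal/mol or less counts as about the same. For this step the calculation finds a barrier of 15.1 kcal/mol in the gas phase. Each of the two new bonds joins a nitrogen to a carbon. With the conductor-like model, acetonitrile raises the barrier by 2.0 kcal/mol; toluene raises it by 1.1 kcal/mol. With SMD, acetonitrile raises the barrier by 2.4 kcal/mol; toluene raises it by 1.0 kcal/mol. For each solvent the two continuum models, the conductor-like one and SMD, give barriers within 0.5 kcal/mol of each other. The acetyl group stays on N8, and the methyl groups stay on N1 and N4, through the step. The charges are IAO charges. The labelled atoms are the acetyl-bearing N8, the methyl-bearing N1 and N4, the methyl-bearing C6 and the ethyl-bearing C9; at them N4-C9 and N8-C6 form, N4-N1 drops to a single bond and C9-C6 drops to a double bond. The labelled atoms bear 0.28 e less charge, whatever its sign, at the transition state than at the reactant end of the path. Of every 100 steps computed alike whose labelled atoms bear over 0.10 e less charge, signs aside, at the transition state, acetonitrile in the conductor-like model lowers the barrier in 31, leaves it about the same in 35 and raises it in 34: this step is one of the 34 with the higher barrier; in SMD acetonitrile raises this step's barrier.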